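Start with what the drawing itself shows: `CC[C:6](=O)[O:4]/[C:1](C)=[N:7]/C(F)(F)F>>CC[C:6](=O)[N:7](C(F)(F)F)[C:1](C)=[O:4]`. N7 carries the trifluoromethyl group and a double bond to C1. C1 carries a methyl group and O4. O4 links C1 to C6, the carbonyl carbon, and C6 carries an ethyl group.

The step drawn here, read from left to right, is a Mumm rearrangement.

What must change? N7-C6 forms and O4-C6 breaks. C1-O4 rises to a double bond, and C1-N7 drops to a single bond. In the product, N7 carries the trifluoromethyl group and both acyl groups.

What should the structures alone lead one to expect? The forecaster pictured N7 attacking C6 through a cyclic transition state with N7, C1, O4 and C6 in the ring. It reasoned that such a ring should cost energy. The forecaster argued that the trifluoromethyl group would pull density from the nitrogen lone pair and make that attack harder. It concluded that the barrier should stand above those of easy rearrangements.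

For the far end of the path, the forecaster reasoned that two amide-like carbonyl groups on one nitrogen should be a favourable trade for the ester. It expected the new carbon-oxygen double bond at C1 to be stronger than the carbon-nitrogen double bond it would replace. The forecaster concluded that the product should lie under the reactant, and that the trifluoromethyl group should trim the gain.

Those are claims to test. What must be fixed before any height means anything? Unless something else is named, an energy here is an electronic energy at ωB97M-V/def2-TZVP on geometries from B3LYP-D3(BJ)/def2-SVP in the gas phase and a barrier is counted from the reactant at its lowest located minimum.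

How high is the saddle point? The calculation finds a barrier that comes to 19.1 kcal/mol above the reactant at its lowest located minimum, in electronic energy at ωB97M-V/def2-TZVP//B3LYP-D3(BJ)/def2-SVP in the gas phase. For the height of the climb, the blind forecast of 32.0 kcal/mol for the barrier in electronic energy above the reactant at its lowest located minimum at ωB97M-V/def2-TZVP//B3LYP-D3(BJ)/def2-SVP in the gas phase lies 12.9 kcal/mol over the calculated value.

Is that height tied to one method? One set of structures, the saddle point and the minima on both sides as optimised at B3LYP-D3(BJ)/def2-SVP, gives a barrier in electronic energy above the reactant at its lowest located minimum in the gas phase of 16.4 kcal/mol at B3LYP-D3(BJ)/def2-SVP, 17.1 kcal/mol at B3LYP/6-31G(d), 17.0 kcal/mol at PBE0-D3(BJ)/def2-SVP, 19.0 kcal/mol at ωB97X-D/def2-SVP and 19.1 kcal/mol at ωB97M-V/def2-TZVP.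

How far does each method stand from the one that made the geometries? With B3LYP-D3(BJ)/def2-SVP as the reference, B3LYP/6-31G(d)//B3LYP-D3(BJ)/def2-SVP moves the barrier, counted from the reactant at its lowest located minimum, by no more than 0.7 kcal/mol, in electronic energy in the gas phase: the two values count as about the same. In the same comparison, with B3LYP-D3(BJ)/def2-SVP as the reference, PBE0-D3(BJ)/def2-SVP//B3LYP-D3(BJ)/def2-SVP moves the barrier, counted from the reactant at its lowest located minimum, by no more than 0.6 kcal/mol, in electronic energy in the gas phase: the two values count as about the same. A third comparison remains, and there with B3LYP-D3(BJ)/def2-SVP as the reference, ωB97X-D/def2-SVP//B3LYP-D3(BJ)/def2-SVP gives a barrier, counted from the reactant at its lowest located minimum, that is 2.6 kcal/mol higher, in electronic energy in the gas phase.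

Where does the step lead? The path ends with a reaction energy of -3.7 kcal/mol between the minima at the two ends of the path, in electronic energy at ωB97M-V/def2-TZVP//B3LYP-D3(BJ)/def2-SVP in the gas phase. The same two minima show a reaction energy of -6.0 kcal/mol between the minima at the two ends of the path, in electronic energy at B3LYP-D3(BJ)/def2-SVP in the gas phase. The two species have a reaction energy of -3.7 kcal/mol between the reactant and the product, each at its lowest located minimum, in electronic energy at ωB97M-V/def2-TZVP//B3LYP-D3(BJ)/def2-SVP in the gas phase. The blind forecast of -11.0 kcal/mol for the reaction energy in electronic energy between the reactant and the product, each at its lowest located minimum at ωB97M-V/def2-TZVP//B3LYP-D3(BJ)/def2-SVP in the gas phase lies 7.3 kcal/mol under the calculated value.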